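`C[C:1](=[O:4])/[CH:2]=[C:7](/c1cccc(C#N)c1)[CH3:8]>>C/[C:1]([OH:4])=[CH:2]/[C:7](c1cccc(C#N)c1)=[CH2:8]`

`CO/[C:7]([CH3:8])=[CH:2]/[C:1](C)=[O:4]>>CO[C:7](=[CH2:8])/[CH:2]=[C:1](/C)[OH:4]`

The two reactions drawn here belong to one class: read from left to right, each is a [1,5] sigmatropic shift of hydrogen from a methyl group, cis to the carbonyl group, to the oxygen of an enone or enal, giving a dienol.

Both the 3-cyanophenyl member and the methoxy member share one frame: an acetyl group with the carbonyl carbon C1 and its oxygen O4, joined to C2, which is double-bonded to C7, and C7 carries the methyl carbon C8. In both reactions the H8-C8 bond breaks and the H8-O4 bond forms. Along the chain between these two atoms, C8-C7 rises to a double bond, C7-C2 drops to a single bond, C2-C1 rises to a double bond and C1-O4 drops to a single bond. The one group that is changed stands on C7, an atom whose double bond passes from C2 to C8 and which lies next to C8, the carbon that gives up H8. In the 3-cyanophenyl member that group is a phenyl ring, bonded to C7 through a ring carbon, with a cyano group at a meta position. In the methoxy member it is a methoxy group, bonded to C7 through its oxygen. The two products are dienols, with a hydroxyl group on C1 and a terminal methylene at C8, the changed group remaining on C7.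

The kind of energy and the medium stay the same throughout: electronic energy, in the gas phase; each structure is the one optimised at B3LYP-D3(BJ)/def2-SVP, whatever the level of its energy; a barrier means, for both members, the height above the reactant at its lowest located minimum; a gap is called only where it is larger than 1.0 kcal/mol. At B3LYP-D3(BJ)/def2-SVP one finds a barrier of 26.1 kcal/mol for the 3-cyanophenyl member and of 27.3 kcal/mol for the methoxy member; between the two lies a gap of 1.2 kcal/mol, the 3-cyanophenyl member being the lower. At B3LYP-D3(BJ)/def2-TZVP the calculation gives 27.2 kcal/mol for the 3-cyanophenyl member and 28.3 kcal/mol for the methoxy member: the two lie 1.1 kcal/mol apart, and the 3-cyanophenyl member has the lower barrier. With the change of level the 3-cyanophenyl member's barrier moves by +1.1 kcal/mol and the methoxy member's by +1.0 kcal/mol; the methoxy member's barrier less the 3-cyanophenyl member's makes a gap of +1.2 kcal/mol before the change and of +1.1 kcal/mol after, a move of 0.1 kcal/mol. For the 75 pairs counted in this class, which 67 reactions make up, 1.0 kcal/mol is the median size of a barrier's move and 0.2 kcal/mol that of a gap's; eight of ten gaps move by 0.4 kcal/mol or less; 28 of the pairs have a gap that is called at B3LYP-D3(BJ)/def2-SVP: at B3LYP-D3(BJ)/def2-TZVP the order is kept in 26 of these, turned round in none and too close to call in 2; this pair is one of those counted. Should a further pair of this class come up, the gap at B3LYP-D3(BJ)/def2-SVP stands for the gap at B3LYP-D3(BJ)/def2-TZVP, give or take 0.4 kcal/mol in eight cases of ten; a barrier by itself moves by 1.0 kcal/mol in the median, at least twice as far as a gap (0.2 kcal/mol); none of these numbers says how accurate either level is. This pair's gap moves by 0.1 kcal/mol, within the 0.4 kcal/mol that eight of ten keep; and the order stands: the lower barrier is the 3-cyanophenyl member's at B3LYP-D3(BJ)/def2-SVP and at B3LYP-D3(BJ)/def2-TZVP.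

How often such an estimate holds was counted on some computed cases of the class; for further cases it may hold less often.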